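The bonds to make and break carry the labels of this drawing: `Fc1cc(F)cc(-c2cccc[n:6]2)c1.C[C:1](=[O:2])[O:4][OH:9]>>Fc1cc(F)cc(-c2cccc[n+:6]2[O-:9])c1.C[C:1]([OH:2])=[O:4]`. The step drawn here, read from left to right, is an oxidation of a pyridine at nitrogen to its N-oxide by a peracid. To make: N6-O9 and H9-O2. To break: O9-H9 and O9-O4.

Left-hand molecule: a pyridine, N6 in a six-membered ring, bonded to two ring carbons and carrying no hydrogen and no formal charge. One of those two carbons bears a difluorophenyl group, with both fluorines meta to the carbon that links the two rings.

Right-hand molecule: peracetic acid. C1 carries a methyl group, is double-bonded to O2 and single-bonded to O4. O4 is joined to O9, and O9 is the terminal oxygen, holding H9.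

What the drawing asks for: O9 passes from O4 to N6 and ends as the sole substituent that N6 gains. N6 now has a formal plus and O9 a formal minus, with the molecule neutral overall. H9 passes from O9 to O2. The peracid remnant is acetic acid, in which O2 holds the former H9. C1-O2 drops to a single bond and O4-C1 rises to a double bond, making O4 the carbonyl oxygen of the product.

A solvent model enters by single points alone, on the geometries optimised in the gas phase; the level is B3LYP-D3(BJ)/def2-SVP throughout, and the kind of energy is electronic; a barrier is counted from the separated molecules. For this step a barrier of 12.4 kcal/mol in the gas phase stands beside one of 10.3 kcal/mol in a conductor-like polarizable continuum model of toluene: a change of -2.1 kcal/mol. Taking the 57 counted steps of the class together, the median shift of the barrier is -2.4 kcal/mol; eight of ten lie between -2.8 kcal/mol and -1.7 kcal/mol; this step is one of the counted; it lies within that span. When a further step of the class is taken up, take 2.4 kcal/mol off the value in the gas phase, and the result estimates that step's barrier in the conductor-like model of toluene; that estimate has a margin of 0.7 kcal/mol (so far does the span reach from its median); the margin is as wide as the shift scatters in the class and says nothing of a model's accuracy. With this step's own numbers the rule reads 12.4 kcal/mol less 2.4 kcal/mol, or 10.0 kcal/mol, while the conductor-like model of toluene gives 10.3 kcal/mol, so that 0.3 kcal/mol lies between the two, inside the margin; with nothing taken off the gap would be 2.1 kcal/mol. B3LYP-D3(BJ)/def2-SVP puts this step's gas-phase barrier too low: on the same geometries ωB97M-V/def2-TZVP gives 24.0 kcal/mol.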